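`CC(=O)c1ccc([C:3]2=[C:2](C)[CH2:9][C:5](=[O:7])[CH2:4]2)cc1`

What does the step below do to each reacting atom of this cyclic ketone?

The carbonyl carbon C5 carries O7 and stands between the two methylene carbons C4 and C9, in the reaction drawn as `CC(=O)c1ccc([C:3]2=[C:2](C)[CH2:9][C:5](=[O:7])[CH2:4]2)cc1>>CC(=O)c1ccc([C:3]([C:2](C)=[CH2:9])=[CH2:4])cc1.[C-:5]#[O+:7]`. C4 is bonded to C3, which bears a benzene ring with an acetyl group para to C3, and C9 is bonded to C2, which bears a methyl group. C2 and C3 are joined by the double bond of the ring. The reactant `CC(=O)c1ccc(C2=C(C)CC(=O)C2)cc1` holds one five-membered ring made of carbon alone. On the other side stand the diene `C=C(C)C(=C)c1ccc(C(C)=O)cc1` and carbon monoxide `[C-]#[O+]`.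

The step drawn here, read from left to right, is a cheletropic loss of carbon monoxide from a cyclic ketone to a diene.

The ring opens at C5: C9-C5 breaks and C4-C5 breaks, and C5 departs with O7 as a separate molecule of two atoms. No new bond joins two atoms that were apart in the reactant. The new double bonds stand on bonds that were single: C9-C2 rises to a double bond, and C3-C4 rises to a double bond. C2-C3 drops to a single bond. The four carbons C4, C3, C2 and C9 form the diene chain, with C4 and C9 as its methylene ends and C3 and C2 as its inner carbons. C5 has two carbon neighbours and O7 in the ketone; in carbon monoxide O7 is its one neighbour. C5-O7 is drawn double in the ketone and triple in carbon monoxide, where C5 has a formal negative charge and O7 a formal positive one.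

The comparison is of electronic energies in the gas phase; each reaction energy is taken between the separate, relaxed molecules of the two sides; the geometries come from B3LYP-D3(BJ)/def2-SVP and stay the same at both levels.

For this step the calculation gives a reaction energy of 32.8 kcal/mol at B3LYP-D3(BJ)/def2-SVP and of 26.7 kcal/mol at ωB97M-V/def2-TZVP, a shift of -6.1 kcal/mol.

In this class, with 454 steps counted, the same change of level shifts the reaction energy by -4.6 kcal/mol in the median, by -6.5 kcal/mol to -3.4 kcal/mol in eight of ten; among those counted, this step lies inside that span.

For a further step of this class, its reaction energy at B3LYP-D3(BJ)/def2-SVP less 4.6 kcal/mol stands for the one at ωB97M-V/def2-TZVP, give or take 1.9 kcal/mol, that span's farthest reach from its median; the margin is on the shift between the two levels alone, not on how accurate either level is.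

For this step the rule yields 32.8 kcal/mol less 4.6 kcal/mol, that is 28.2 kcal/mol; at ωB97M-V/def2-TZVP the calculation gives 26.7 kcal/mol; the difference, 1.5 kcal/mol, is inside the margin.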